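`CC(=O)[N-:3]/[N+:7](C)=[N:9]/C.C[C:6]#[CH:8]`

An acetyl group sits on N3, a methyl group on N7 and another on N9; on the other partner, a methyl group sits on C6 and a hydrogen on C8. These five atoms are the reacting atoms of `CC(=O)[N-:3]/[N+:7](C)=[N:9]/C.C[C:6]#[CH:8]>>CC(=O)[N:3]1[N:7](C)[N:9](C)[CH:8]=[C:6]1C`.

The step drawn here, read from left to right, is a 1,3-dipolar cycloaddition of an azimine to an alkyne.

What is each molecule? In `CC(=O)[N-:3]/[N+:7](C)=[N:9]/C` three nitrogen atoms form an open chain, N3, N7, N9, with N7 in the middle. N3 carries the formal negative charge and N7 the formal positive charge. N3 is joined to N7 by a single bond as drawn, and N7-N9 is drawn as a double bond. The partner `C[C:6]#[CH:8]` is a terminal alkyne: C6-C8 is its triple bond, C8 is the terminal carbon, and C6 is the inner one.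

Which bonds change as drawn? Two bonds form, N9-C8 and N3-C6. N9-N7 drops to a single bond. C8-C6 goes from a triple bond to a double bond. The link between N3 and N7 is drawn single on both sides of the arrow.

Which end of the chain meets which end of the alkyne? The methyl-bearing N9 bonds to the hydrogen-bearing C8, and the acetyl-bearing N3 bonds to the methyl-bearing C6.

What is new in the product? `CC(=O)[N:3]1[N:7](C)[N:9](C)[CH:8]=[C:6]1C` has a five-membered ring of three nitrogen atoms and two carbon atoms, with one carbon-carbon double bond in it. It carries no formal charges, and the acetyl group and the methyl group of C6 now stand on neighbouring ring atoms.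

Electronic energies in the gas phase, barriers from the separated molecules; both levels on geometries from B3LYP-D3(BJ)/def2-SVP.

13.0 kcal/mol at M06-2X/def2-TZVP, 11.9 kcal/mol at ωB97M-V/def2-TZVP: this step's barrier moves by -1.1 kcal/mol between the two.

The 255 steps of its class computed alike show -0.9 kcal/mol in the median for that change, eight of ten between -1.7 kcal/mol and -0.2 kcal/mol: this step lies inside that span.

For a next step of this class computed alike: add the class's median to the barrier at M06-2X/def2-TZVP and allow for 0.8 kcal/mol: so near the sum came to the barrier at ωB97M-V/def2-TZVP in eight of ten or more of these steps.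

This step's own sum, 12.1 kcal/mol, misses its barrier at ωB97M-V/def2-TZVP by 0.2 kcal/mol: within the allowance.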